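The forecaster saw the structures and the bonds that change, and it saw no energy, no length and no charge. The step on its page is `C[C:7]#[N+:1][O-:2].COC(=O)[C:9]1=[CH:3]C(=O)C=CC1=O>>COC(=O)[C@:9]12C(=O)C=CC(=O)[C@H:3]1[C:7](C)=[N:1][O:2]2`. The step drawn here, read from left to right, is a 1,3-dipolar cycloaddition of a nitrile oxide to an alkene. Partner A is `C[C:7]#[N+:1][O-:2]`, which bears N1, O2 and C7, and partner B is `COC(=O)[C:9]1=[CH:3]C(=O)C=CC1=O`, which bears C3 and C9.

Take the drawing atom by atom. In partner A a methyl group sits on C7, C7 is triple-bonded to N1, and N1 carries O2, which has the negative charge. Partner B is a six-membered carbon ring with two ring carbonyls. C9 bears the ester group, C3 bears a hydrogen, and a double bond joins the two. Each of them has a ring carbonyl next to it. Two bonds form, C7-C3 and O2-C9. The product therefore carries a new five-membered ring on the old six-membered one. C3-C9 drops to a single bond, and C7-N1 drops to a double bond. C9 ends up bonded to O2, the ester carbon and two ring carbons, while C3 keeps its hydrogen.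

The forecaster reasoned that the two ring carbonyls and the ester would make the C3-C9 double bond electron-poor. It reasoned that the main contact would run from a filled orbital of partner A into the empty orbital of partner B, and that this empty orbital would be largest on C3. The forecaster judged this a well-matched pairing that should keep the barrier down. The forecaster reasoned that the ester on C9 would add some repulsion against O2, and that it would push the barrier back up a little. From those two points the forecaster guessed a figure for the barrier. The forecaster expected C7-C3 to be the shorter of the two forming bonds at the transition state, and it expected O2-C9 to stay the longer one because C9 would be the fully substituted carbon. It reasoned that both distances would still be long against their final values. The forecaster concluded that the transition state would be early, with partner A still close to linear and the ring of partner B still close to flat.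

Now the calculation. What follows is electronic energy at ωB97X-D/def2-TZVP on geometries from B3LYP-D3(BJ)/def2-SVP in the gas phase wherever nothing else is named, with each barrier counted from the separated molecules. The climb comes out as an 8.5 kcal/mol barrier in electronic energy above the separated molecules at ωB97X-D/def2-TZVP//B3LYP-D3(BJ)/def2-SVP in the gas phase. The blind forecast of 12.0 kcal/mol for the barrier in electronic energy above the separated molecules at ωB97X-D/def2-TZVP//B3LYP-D3(BJ)/def2-SVP in the gas phase was 3.5 kcal/mol too high. On the cost of reshaping the partners, the electronic distortion energy of partner A at B3LYP-D3(BJ)/def2-SVP in the gas phase, 19.4 kcal/mol, is larger than that of partner B, 5.8 kcal/mol. Against that stands an electronic interaction energy of -25.2 kcal/mol between the two distorted partners at the transition state at B3LYP-D3(BJ)/def2-SVP in the gas phase. At the other end of the step comes a -38.5 kcal/mol reaction energy in electronic energy between the separate, relaxed molecules of the two sides at ωB97X-D/def2-TZVP//B3LYP-D3(BJ)/def2-SVP in the gas phase.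

Next, the geometry of the top of the climb. The reacting atoms form a ring of five atoms there, and the ester is s-cis, its carbonyl oxygen on the same side of its bond to C9 as the double bond C3-C9. The optimised structure has a C7-C3 distance of 2.08 Å at the transition state. The forecast of 2.15 Å for C7-C3 was 0.07 Å too long, which counts as a hit. The same structure has an O2-C9 distance of 2.30 Å. The forecast of 2.45 Å for O2-C9 was 0.15 Å too long, which counts as a hit. The path then runs on to a C7-C3 distance of 1.52 Å at the product end of the path and an O2-C9 distance of 1.44 Å.

Lengths are one measure of a bond, and electron count between the atoms is another. Charges are IAO charges and bond orders are Wiberg bond orders in the IAO basis, at B3LYP-D3(BJ)/def2-SVP. The new bonds carry a C7-C3 bond order of 0.36 at the transition state and an O2-C9 bond order of 0.21. The bonds already present in the partners stand at a C7-N1 bond order of 2.07, a C3-C9 bond order of 1.44 and an N1-O2 bond order of 1.41.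

The motion over the top comes with a single imaginary frequency of 419i cm-1. In that motion, C7-C3 makes up 77% of the stretching of the two forming bonds in the imaginary mode, and O2-C9 makes up 23% of the stretching of the two forming bonds in the imaginary mode. The path has a single stage. Along the path C7-C3 changes before O2-C9.

How far have the bonds come? C7-C3 has made 37% of its change in bond order at the transition state, and O2-C9 has made 22% of its change in bond order. On average the two forming bonds stand at 29% of their change in bond order. The blind forecast that the transition state would be early holds: the transition state is early.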